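The question is what "the barrier" means for the step `CC[C:3]#[N+:4][CH2-:6].CC(C)[C:7]#[C:2]C>>CC[C:3]1=[N:4][CH2:6][C:2](C)=[C:7]1C(C)C`. Two bonds have to be made, C3-C7 and C6-C2, and no bond breaks as drawn. In `[CH2-:6][N+:4]#[C:3]CC` C3 carries the ethyl group, N4 the positive formal charge, and C6, a methylene end, the negative formal charge. In `C[C:2]#[C:7]C(C)C` C7 carries the isopropyl group and C2 the methyl group. C7-C2 and C3-N4 are each drawn triple on the left and double on the right. The product `CCC1=NCC(C)=C1C(C)C` holds a five-membered ring. As drawn, from left to right, this step is a 1,3-dipolar cycloaddition of a nitrile ylide to an alkyne.

The saddle point between the two ends of this path is one structure, and its height can be quoted as several numbers, all correct. From where is that height counted? At which level of theory? In which medium?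

How high is it, to begin with? What follows is electronic energy at ωB97M-V/def2-TZVP on geometries from B3LYP-D3(BJ)/def2-SVP in the gas phase, with each barrier counted from the separated molecules, wherever nothing else is named. The step then has a barrier of 10.8 kcal/mol at ωB97M-V/def2-TZVP//B3LYP-D3(BJ)/def2-SVP in the gas phase, in electronic energy, above the separated molecules. The two molecules also form a complex, a starting point of its own. The same saddle point has a barrier of 16.0 kcal/mol at ωB97M-V/def2-TZVP//B3LYP-D3(BJ)/def2-SVP in the gas phase, in electronic energy, above the complex of the two partners. What separates the two starting points at the level of the geometries? Counted from the complex of the two partners the barrier in electronic energy at B3LYP-D3(BJ)/def2-SVP in the gas phase is 6.5 kcal/mol higher than counted from the separated molecules. Keep basis-set superposition in mind: with a double-zeta basis, partners that sit close use each other's basis functions, so the complex and the saddle point both come out a few kcal/mol too low relative to the separated molecules.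

Next comes the level of theory, with the structures kept. Level after level on the same structures (the saddle point and the minima on both sides, from B3LYP-D3(BJ)/def2-SVP), the barrier in electronic energy above the separated molecules in the gas phase reads 8.3 kcal/mol at B3LYP-D3(BJ)/def2-SVP, 11.2 kcal/mol at ωB97X-D/6-311+G(d,p), 10.5 kcal/mol at ωB97X-D/def2-SVP and 10.8 kcal/mol at ωB97M-V/def2-TZVP. Each shift can be read against the level of the geometries. In electronic energy in the gas phase, the change from B3LYP-D3(BJ)/def2-SVP to ωB97X-D/6-311+G(d,p)//B3LYP-D3(BJ)/def2-SVP raises the barrier, counted from the separated molecules, by 2.9 kcal/mol, and in electronic energy in the gas phase, the change from B3LYP-D3(BJ)/def2-SVP to ωB97X-D/def2-SVP//B3LYP-D3(BJ)/def2-SVP raises the barrier, counted from the separated molecules, by 2.2 kcal/mol.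

The medium comes last. Going from the gas phase to a conductor-like polarizable continuum model of acetonitrile at B3LYP-D3(BJ)/def2-SVP, in electronic energy, raises the barrier, counted from the separated molecules, by 1.9 kcal/mol, and going from the gas phase to the SMD (solvation model based on density) continuum model of acetonitrile at B3LYP-D3(BJ)/def2-SVP, in electronic energy, raises the barrier, counted from the separated molecules, by 2.5 kcal/mol. On the same footing, going from the gas phase to the SMD (solvation model based on density) continuum model of toluene at B3LYP-D3(BJ)/def2-SVP, in electronic energy, raises the barrier, counted from the separated molecules, by 2.2 kcal/mol.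

Where does the step lead? The path shows a reaction energy of -82.8 kcal/mol at B3LYP-D3(BJ)/def2-SVP in the gas phase, in electronic energy, between the minima at the two ends of the path. The step has a reaction energy of -87.7 kcal/mol at ωB97M-V/def2-TZVP//B3LYP-D3(BJ)/def2-SVP in the gas phase, in electronic energy, between the minima at the two ends of the path.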